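`CC[N:1]1[CH2:7][CH2:4][C:5]1=O`

An ethyl group sits on N1 and a carbonyl oxygen on C5 in the step drawn as `CC[N:1]1[CH2:7][CH2:4][C:5]1=O>>CC[N:1]=[C:5]=O.[CH2:7]=[CH2:4]`. The step drawn here, read from left to right, is a [2+2] cycloreversion of a beta-lactam to an alkene and an isocyanate. The left side is one molecule, `CC[N:1]1[CH2:7][CH2:4][C:5]1=O`, whose four-membered ring consists of one nitrogen and three carbons. Within that lactam, C5 is the carbonyl carbon, and C4 and C7 are methylene carbons that carry no substituent. The right side holds two molecules: ethyl isocyanate, `CC[N:1]=[C:5]=O`, and ethene, `[CH2:7]=[CH2:4]`, which is made of C4 and C7 as its carbon atoms. Two bonds break. C4-C5 is lost between a methylene carbon and the carbonyl carbon, and C7-N1 is lost between the other methylene carbon and the nitrogen. No pair of atoms that is unbonded on the left is joined on the right. The new bonding lies in two drawn single bonds of the ring: C4-C7 rises to a double bond, and N1-C5 rises to a double bond. Both reaction energies are differences between the separate, relaxed molecules of the two sides, product side less reactant side; the class is one in which one molecule becomes two; a single level serves throughout, B3LYP-D3(BJ)/def2-SVP in the gas phase, for geometries and harmonic frequencies too; each species counts as an ideal gas at 1 atm, 298.15 K. This step's reaction energy is 18.9 kcal/mol in electronic energy and 2.6 kcal/mol in free energy: a correction of -16.3 kcal/mol. One molecule ends as two, so vibration has turned into free motion: the entropy term alone comes to -13.4 kcal/mol; zero-point energy and thermal enthalpy make up the other -2.9 kcal/mol of the correction. Over all 8,144 computed steps in which one molecule becomes two, whatever their class, none larger than 24 non-hydrogen atoms, the corrections have their median at -15.1 kcal/mol; -17.1 kcal/mol to -13.3 kcal/mol holds four in five; so a step of no known class is estimated by its electronic reaction energy less 15.1 kcal/mol, with 2.0 kcal/mol as the margin. That margin comes from the steps counted, most of which lose a small molecule, and does not hold for every class: many steps that split a molecule take off about 18 kcal/mol. Set apart as this class, 46 counted steps show a median correction of -16.8 kcal/mol, with -17.9 kcal/mol to -16.2 kcal/mol for four in five; the step told here stands inside that range. The reaction energy in free energy of a further step of this class is estimated by its electronic reaction energy less 16.8 kcal/mol, the margin being 1.1 kcal/mol, as far as that range reaches from the median; such a margin covers the correction alone and says nothing of how accurate either reaction energy is. For this step the coarser estimate is 3.8 kcal/mol, the computed value 2.6 kcal/mol: 1.2 kcal/mol away, inside the coarser rule's margin of 2.0 kcal/mol. By the class's rule the estimate is 18.9 kcal/mol less 16.8 kcal/mol, or 2.1 kcal/mol: a gap of 0.5 kcal/mol to the computed 2.6 kcal/mol, inside that rule's margin of 1.1 kcal/mol; here the class's rule comes nearer.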